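What could the forecaster see, and what was hidden from it? It saw the drawn structures, the list of bonds that change, and the question. It saw no energy, no length and no bond order. The reactant is `C[C@H:4]1[C:5](=O)[NH:2][C@@H:1]1O`, a ring of four atoms made up of C1, N2, C5 and C4. C1 carries a hydroxyl group, C4 carries a methyl group, and C5 is the carbonyl carbon joined to N2. The products are `[H]/[N:2]=[CH:1]/O` and `C[CH:4]=[C:5]=O`. To get from one side to the other, C1-C4 breaks and N2-C5 breaks. In the drawn products C1-N2 rises to a double bond and C4-C5 rises to a double bond. The four reacting atoms are the ring itself, so the transition state is a ring of four atoms as well.

What did the forecaster make of this? The forecaster reasoned that two ring bonds are given up with only two new pi bonds in return, so the barrier should be high. It reasoned that the lone pair on nitrogen could push toward C1 while the carbonyl takes up the electrons released at C4. The forecaster thought the hydroxyl oxygen would steady positive character growing on C1, so C1-C4 should be the bond that stretches a great deal. The forecaster held that N2-C5 has some double-bond character as an amide bond, so it should be only slightly lengthened at the transition state. The forecaster argued that the substituents would steady the separated charges, so the barrier should come below that of a ring without them. The forecaster judged that one bond partly gone and the other scarcely touched would make a central transition state.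

What has to be known to test this? The geometry comes before anything else. How long are the two bonds at the start? The calculation gives C1-C4 measuring 1.56 Å at the reactant end of the path and N2-C5 measuring 1.38 Å. And at the saddle point? There the calculation finds 2.59 Å for C1-C4 and 1.70 Å for N2-C5 at the transition state.

Lengths alone do not tell how much bonding is left, and a second measure is needed for that. On its meaning: the charges are IAO charges and the bond orders are of Wiberg's kind, in the IAO basis. By that measure, the bond order of N2-C5 at the transition state, 0.60, is larger than that of C1-C4, 0.22. How far along its own change does each bond stand? According to the calculation, C1-C4 stands at 77% of its change in bond order at the transition state, and N2-C5 stands at 49% of its change in bond order. For the pair, the two breaking bonds have made 63% of their change in bond order on average. The two bonds that take up pi character appear in the calculation as C4-C5 with a bond order of 1.43 and C1-N2 with a bond order of 1.30. As for the shape of the path, the path runs in one stage.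

Does charge separate across the ring? On the carbon that bears the methyl group the calculation gives -0.17 e on C4 at the reactant end of the path and -0.29 e on C4 at the transition state. On the carbon that bears the hydroxyl group it gives 0.20 e on C1 at the reactant end of the path and 0.28 e on C1 at the transition state.

Only now does the height of the climb come into question, and a convention must be fixed for it. In this text what follows is electronic energy at B3LYP-D3(BJ)/def2-SVP in the gas phase wherever nothing else is named, with each barrier counted from the minimum at the reactant end of the path. The calculation gives a barrier of 53.9 kcal/mol in electronic energy above the minimum at the reactant end of the path at B3LYP-D3(BJ)/def2-SVP in the gas phase. Where does the path end? The calculation gives a reaction energy of 26.6 kcal/mol in electronic energy between the minima at the two ends of the path at B3LYP-D3(BJ)/def2-SVP in the gas phase. Does the barrier depend on the functional? As the calculation has it, on this one geometry the barrier in electronic energy above the minimum at the reactant end of the path in the gas phase comes to 57.4 kcal/mol at M06-2X/def2-TZVP, 58.5 kcal/mol at ωB97M-V/def2-TZVP and 53.9 kcal/mol at B3LYP-D3(BJ)/def2-SVP.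

The guesses can now be taken one at a time. On the carbon-carbon distance: the blind forecast of 2.20 Å for C1-C4 at the transition state came out 0.39 Å too short. On the amide distance: the forecast of 1.55 Å for N2-C5 came out 0.15 Å too short, which counts as a hit. On the height of the climb: the blind forecast of 38.0 kcal/mol for the barrier in electronic energy above the minimum at the reactant end of the path at B3LYP-D3(BJ)/def2-SVP in the gas phase came out 15.9 kcal/mol too low. On where the saddle point lies along the path: the blind forecast that the transition state would be central does not hold: the transition state is late.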